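Here are the bonds to be made and broken, by their labels, in the step `C[C:2]1=[CH:1][C@@:11]2(C3CCCC3)[N:10]=[N:7][C@@H:8]1[N:5]=[N:9]2>>C[c:2]1[cH:8][n:7][n:10][c:11](C2CCCC2)[cH:1]1.[N:9]#[N:5]`: C8-N5 and N9-C11 break, and no pair of atoms that stood apart gets a new bond. As drawn, from left to right, this step is a retro-Diels-Alder loss of dinitrogen from the bicyclic adduct of an azine and an alkyne. What are you looking at on the left? A bicyclic molecule with C8 and C11 as its bridgeheads, joined by three bridges of two atoms each: C2 and C1, N7 and N10, N5 and N9. What sits at those atoms? Bridgehead C8 carries a hydrogen and bridgehead C11 a cyclopentyl group, while on the carbon bridge C2 carries a methyl group and C1 a hydrogen. And on the right? You have two molecules. One is dinitrogen, made of N5 and N9 alone, and there N5-N9 rises from a double to a triple bond. The other is a six-membered ring of four carbons and two adjacent nitrogens, running C8, N7, N10, C11, C1, C2. Which bonds of that ring change their drawing? C8-N7, C8-C2, C11-N10 and C11-C1 are single in the reactant and gain double-bond character in the product ring. N10-N7 and C2-C1 are double in the reactant and become bonds of that same ring. Energies, geometries and harmonic frequencies alike come from B3LYP-D3(BJ)/def2-SVP, gas phase; in this class one molecule becomes two; a reaction energy here is the product side's energy less the reactant side's, taken between the separate, relaxed molecules of the two sides; the free energies refer to 298.15 K and to ideal gases at 1 atm each; by the entropy term is meant minus the temperature times the step's change of entropy: plus where entropy falls, minus where it rises. This step's reaction energy: -58.7 kcal/mol in electronic energy, -73.8 kcal/mol in free energy; the correction is -15.1 kcal/mol. Where one molecule moved and turned freely there are two, and some vibration has become free motion: the entropy term alone comes to -14.4 kcal/mol; zero-point energy and thermal enthalpy account for the other -0.7 kcal/mol of the correction. Leaving the class aside and counting all 8,900 computed steps in which one molecule becomes two, none larger than 27 non-hydrogen atoms, the middle one of the corrections is -15.2 kcal/mol; four in five stay between -17.1 kcal/mol and -13.4 kcal/mol; for a step whose class is not counted, that gives the rule by the count of molecules: electronic reaction energy less 15.2 kcal/mol, margin 1.9 kcal/mol. That margin comes from the steps counted, most of which lose a small molecule, and does not hold for every class: many steps that split a molecule take off about 18 kcal/mol. Taken by itself, this class has 54 counted steps with a median correction of -13.4 kcal/mol, and -14.3 kcal/mol to -13.1 kcal/mol holds four in five; this step lies under that range. With the class known, take 13.4 kcal/mol off a further step's electronic reaction energy to get the one in free energy, with a margin of 0.9 kcal/mol, which is that range's greatest distance from the median and holds at least four in five of the counted corrections; what the margin covers is the correction's spread, not the error of a reaction energy. The rule by the count of molecules, worked on this step, gives -73.9 kcal/mol where the calculation has -73.8 kcal/mol: 0.1 kcal/mol apart, inside that rule's margin of 1.9 kcal/mol. The class's rule on this step: -58.7 kcal/mol less 13.4 kcal/mol gives -72.1 kcal/mol, which lies 1.7 kcal/mol from the computed -73.8 kcal/mol, outside the class's margin of 0.9 kcal/mol; of the two the rule by the count of molecules lands nearer.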